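At the reactant end stand two separate molecules, `[CH2:6]=[N+:1]=[N-:3]` and `CC(C)N1C(=O)[CH:9]=[CH:2]C1=O`. In the first, the methylene carbon C6 is double-bonded to N1, which carries the formal positive charge, and N1 is double-bonded to the terminal N3, which carries the formal negative charge. In the second, C9 and C2 are the two alkene carbons of a five-membered imide ring, each next to a carbonyl group, and the ring nitrogen bears an isopropyl group.

The product is `CC(C)N1C(=O)[C@@H:9]2[CH2:6][N:1]=[N:3][C@@H:2]2C1=O`. Two bonds form: C6-C9 forms, and N3-C2 forms. C6-N1 drops to a single bond. C9-C2 drops to a single bond as well. A second five-membered ring, fused to the imide ring along C9-C2, is the result. At the transition state the reacting atoms C6, N1, N3, C2 and C9 form a ring of five atoms.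

Three things are open. Does the path run through one stage or several? Where on it does the transition state lie? How high is the barrier?

To speak of how far a bond has come, a yardstick is needed: the bond orders are of Wiberg's kind, in the IAO basis. As for the course of the path, the path has a single stage.

Where is the top of the path? In the calculation, the transition state comes at 38% of the stretch of the path in which the bonds change, and judged by how far the bond changes have come, the transition state is early.

How high is that top? A convention for the energies comes in here: what follows is electronic energy at B3LYP-D3(BJ)/def2-SVP in the gas phase wherever nothing else is named, with each barrier counted from the complex of the two partners. The saddle point stands for a barrier in electronic energy above the complex of the two partners at B3LYP-D3(BJ)/def2-SVP in the gas phase that comes to 11.3 kcal/mol. A single-point energy on the same geometry yields a barrier in electronic energy above the complex of the two partners at ωB97M-V/def2-TZVP//B3LYP-D3(BJ)/def2-SVP in the gas phase that comes to 12.7 kcal/mol.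

What do the two new bonds look like just past the top? The things to look at are the two contacts between the molecules, one from the methylene carbon and one from the terminal nitrogen. The computed path shows that 51% into the stretch of the path in which the bonds change, the electronic energy at B3LYP-D3(BJ)/def2-SVP in the gas phase stands at 8.3 kcal/mol above the complex of the two partners; C6-C9 is 1.98 Å long (bond order 0.60), N3-C2 is 2.28 Å long (0.39).

At which places of the path does each new bond reach its midpoint? For the carbon-carbon contact, C6-C9 is half changed at 45% of the stretch of the path in which the bonds change. For the nitrogen-carbon contact, N3-C2 is half changed at 59% of that stretch.

What remains is the product end, where the new ring is closed; the lengths of the two new bonds and the energy relative to the starting complex are the things to read there. The optimised path ends as follows: 100% into the stretch of the path in which the bonds change, the electronic energy at B3LYP-D3(BJ)/def2-SVP in the gas phase stands at 24.2 kcal/mol below the complex of the two partners; C6-C9 is 1.55 Å long (bond order 0.96), N3-C2 is 1.63 Å long (0.88).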